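`N#C[C:8]#[CH:9].C[BH:1]C`

In the borane, B1 carries two methyl groups and the hydrogen H1; in the alkyne, C8 carries a cyano group and C9 carries a hydrogen. The reaction as drawn is `N#C[C:8]#[CH:9].C[BH:1]C>>C[B:1](C)[C:8](C#N)=[CH2:9]`. As drawn, from left to right, this step is a hydroboration of an alkyne by a free monomeric borane, boron and hydrogen adding to one side over four centres. Boron ends up on C8, beside the cyano group, and H1 ends up on C9. C8-B1 forms, C9-H1 forms and B1-H1 breaks, and the product is drawn with a carbon-carbon double bond where the alkyne had its triple bond.

From these structures the forecaster reasoned that boron would act as the electrophile and engage the alkyne pi system. It reasoned that the cyano group should make the alkyne a poorer donor toward the empty boron orbital. The two weakly donating methyl groups should leave the borane quite electrophilic. The forecaster mistook the carbon next to the cyano group for the electronically less natural end for boron (it is the more natural one, as the cyano group makes C9 the electrophilic, hydride-accepting end), and argued that this supposed mismatch should push the barrier up a little. The forecaster expected a barrier somewhat above that of a plain alkyne. For the overall energy, the forecaster reasoned that a weak carbon-carbon pi bond and a boron-hydrogen bond would be traded for a strong carbon-hydrogen bond and a boron-carbon bond, and that this should make the step strongly downhill. It expected a little extra stabilization from conjugation of the new double bond with the cyano group and with the empty boron orbital.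

Barriers are counted from the separated molecules; unless something else is named they are given in electronic energy, in the gas phase, at ωB97M-V/def2-TZVP//B3LYP-D3(BJ)/def2-SVP. The calculation finds a barrier in electronic energy above the separated molecules at ωB97M-V/def2-TZVP//B3LYP-D3(BJ)/def2-SVP in the gas phase that comes to 6.5 kcal/mol. The blind forecast of 8.0 kcal/mol for the barrier in electronic energy above the separated molecules at ωB97M-V/def2-TZVP//B3LYP-D3(BJ)/def2-SVP in the gas phase lies 1.5 kcal/mol over the calculated value and counts as a hit.

This is one number for the saddle point among several. Next stands a barrier in electronic energy with zero-point energy above the separated molecules at ωB97M-V/def2-TZVP//B3LYP-D3(BJ)/def2-SVP in the gas phase that comes to 8.1 kcal/mol. Then comes a barrier in enthalpy above the separated molecules at ωB97M-V/def2-TZVP//B3LYP-D3(BJ)/def2-SVP in the gas phase that comes to 7.2 kcal/mol. The free energy of activation is the free-energy difference between the saddle point and the starting molecules, the quantity that transition-state theory places in the exponent of a rate constant. For this step the climb is a barrier in free energy (harmonic, 1 atm) above the separated molecules at ωB97M-V/def2-TZVP//B3LYP-D3(BJ)/def2-SVP in the gas phase that comes to 18.6 kcal/mol. The other standard state gives a barrier in free energy (harmonic, 1 M) above the separated molecules at ωB97M-V/def2-TZVP//B3LYP-D3(BJ)/def2-SVP in the gas phase that comes to 16.7 kcal/mol. Treating the low modes differently gives a barrier in free energy (low modes after Grimme, 1 atm) above the separated molecules at ωB97M-V/def2-TZVP//B3LYP-D3(BJ)/def2-SVP in the gas phase that comes to 18.7 kcal/mol, and at the other standard state a barrier in free energy (low modes after Grimme, 1 M) above the separated molecules at ωB97M-V/def2-TZVP//B3LYP-D3(BJ)/def2-SVP in the gas phase that comes to 16.8 kcal/mol.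

A second axis is the level of theory: with the saddle point and the minima on both sides kept as optimised at B3LYP-D3(BJ)/def2-SVP, the barrier in electronic energy above the separated molecules in the gas phase comes to 5.4 kcal/mol at B3LYP-D3(BJ)/def2-SVP, 6.5 kcal/mol at M06-2X/def2-TZVP, 7.6 kcal/mol at ωB97X-D/6-311+G(d,p), 7.7 kcal/mol at ωB97X-D/def2-TZVP and 6.5 kcal/mol at ωB97M-V/def2-TZVP. Each of these can also be read against the level of the geometry. Set against B3LYP-D3(BJ)/def2-SVP, M06-2X/def2-TZVP//B3LYP-D3(BJ)/def2-SVP raises the barrier, counted from the separated molecules, by 1.1 kcal/mol, both in electronic energy in the gas phase. In the same comparison, set against B3LYP-D3(BJ)/def2-SVP, ωB97X-D/6-311+G(d,p)//B3LYP-D3(BJ)/def2-SVP raises the barrier, counted from the separated molecules, by 2.2 kcal/mol, both in electronic energy in the gas phase. Likewise, set against B3LYP-D3(BJ)/def2-SVP, ωB97X-D/def2-TZVP//B3LYP-D3(BJ)/def2-SVP raises the barrier, counted from the separated molecules, by 2.3 kcal/mol, both in electronic energy in the gas phase.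

The step leads to the vinylborane `C=C(C#N)B(C)C`. The step has a reaction energy in electronic energy between the minima at the two ends of the path at ωB97M-V/def2-TZVP//B3LYP-D3(BJ)/def2-SVP in the gas phase that comes to -53.9 kcal/mol. The same path has a reaction energy in electronic energy between the minima at the two ends of the path at B3LYP-D3(BJ)/def2-SVP in the gas phase that comes to -53.4 kcal/mol. It also has a reaction energy in electronic energy between the separate, relaxed molecules of the two sides at ωB97M-V/def2-TZVP//B3LYP-D3(BJ)/def2-SVP in the gas phase that comes to -56.8 kcal/mol. The blind forecast of -42.0 kcal/mol for the reaction energy in electronic energy between the separate, relaxed molecules of the two sides at ωB97M-V/def2-TZVP//B3LYP-D3(BJ)/def2-SVP in the gas phase lies 14.8 kcal/mol over the calculated value.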